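`CCC(=O)[c:9]1cc[c:11]([O:6][CH2:2][CH:5]=[CH2:7])[cH:3][cH:10]1`

Start with what sits around the reacting atoms. Ring carbon C11 carries O6, and O6 carries the allyl chain, with C2 as the methylene end on the oxygen, then C5, then C7 as the terminal methylene. Next to C11 on the ring stands C3, which bears one hydrogen, and beside C3 stands C10. Across the ring from C11 you find C9, which carries the propanoyl group. Now read the whole change as drawn: `CCC(=O)[c:9]1cc[c:11]([O:6][CH2:2][CH:5]=[CH2:7])[cH:3][cH:10]1>>CCC(=O)[C:9]1=[CH:10][C@@H:3]([CH2:7][CH:5]=[CH2:2])[C:11](=[O:6])C=C1`. The step drawn here, read from left to right, is a Claisen-type [3,3]-sigmatropic rearrangement of an allyl vinyl or allyl aryl ether, sulfide or amine. Two bonds are marked: C3-C7 forms and O6-C2 breaks. In the drawn product, C11-O6 rises to a double bond, C2-C5 rises to a double bond and C5-C7 drops to a single bond.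

What would the structures alone lead you to anticipate? The forecaster pictured a single concerted stage, with one transition state and no intermediate. It reasoned that O6-C2 would break ahead of the forming C3-C7, on the mistaken premise that the oxygen lone pairs and the aryl ring should stabilise the separating allyl fragment; they stabilise the aryloxy fragment instead. The forecaster judged that the transition state would lie late, since disrupting the ring and bonding to a ring carbon should cost energy before the new bond is well developed. It thought the para ketone group should make C3 less nucleophilic and raise the barrier, and that the boat arrangement should add a further penalty.

Now to the calculation, and to the path from the reactant end. For everything below, energies are given in electronic energy at B3LYP-D3(BJ)/def2-SVP in the gas phase, unless something else is named, and a barrier is counted from the minimum at the reactant end of the path. This step's numbers are for its boat transition state. Bond orders are Wiberg bond orders in the IAO basis. In the opening part of the stretch, keep your eye on C3-C7 and O6-C2: at 3% of the stretch of the path in which the bonds change the electronic energy at B3LYP-D3(BJ)/def2-SVP in the gas phase is 16.6 kcal/mol above the minimum at the reactant end of the path, with C3-C7 at 2.70 Å (bond order 0.03), O6-C2 at 1.54 Å (0.84).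

Where does the transition state lie? The transition state comes at 56% of the stretch of the path in which the bonds change. Look there at C3-C7 and O6-C2 again: at 56% of the stretch of the path in which the bonds change the electronic energy at B3LYP-D3(BJ)/def2-SVP in the gas phase is 38.1 kcal/mol above the minimum at the reactant end of the path, with C3-C7 at 2.27 Å (bond order 0.34), O6-C2 at 2.24 Å (0.22). The point at 56% of that stretch is not the path's end: its energy stands 23.7 kcal/mol above the minimum at the product end of the path. Next comes a reaction energy in electronic energy between the minima at the two ends of the path at B3LYP-D3(BJ)/def2-SVP in the gas phase that comes to 14.4 kcal/mol.

Which of the two bonds moves first? The blind forecast that O6-C2 would change before C3-C7 along the path holds: along the path O6-C2 changes before C3-C7. O6-C2 is half changed at 35% of the stretch of the path in which the bonds change, while C3-C7 is half changed at 66% of that stretch.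

How far have the two bonds come by the transition state? The blind forecast that the transition state would be late does not hold: the two forming and breaking bonds have made 56% of their change in bond order at the transition state, on average: by that measure (under 40% early, over 60% late) it is central; where it lies on the way, in per cent of the stretch, is another measure.

In how many stages does the path run? The blind forecast that the path would run in one stage holds: the path runs in one stage.

How high is the climb, then? The calculation gives a barrier in electronic energy above the minimum at the reactant end of the path at ωB97M-V/def2-TZVP//B3LYP-D3(BJ)/def2-SVP in the gas phase that comes to 45.0 kcal/mol. Beside it stands a barrier in electronic energy above the minimum at the reactant end of the path at B3LYP-D3(BJ)/def2-SVP in the gas phase that comes to 38.1 kcal/mol. The blind forecast of 38.0 kcal/mol for the barrier in electronic energy above the minimum at the reactant end of the path at B3LYP-D3(BJ)/def2-SVP in the gas phase was 0.1 kcal/mol too low, which counts as a hit.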